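In `COc1ccccc1[C:3]1=[C:2](C#N)[C@H:5]2O[C@@H:8]1[CH:7]=[CH:1]2`, C3 carries a methoxyphenyl ring and C2 a cyano group, and these two carbons share a double bond. C2 is bonded to C5, and C3 is bonded to C8. C5 and C8 each carry one hydrogen, are bridged by the ring oxygen, and are also linked through C1 and C7, which share a second double bond. The step as drawn is `COc1ccccc1[C:3]1=[C:2](C#N)[C@H:5]2O[C@@H:8]1[CH:7]=[CH:1]2>>COc1ccccc1[C:3]#[C:2]C#N.o1[cH:5][cH:1][cH:7][cH:8]1`. The step drawn here, read from left to right, is a retro-Diels-Alder loss of an alkyne from a 7-oxanorbornadiene to a furan. Two bonds break, C5-C2 and C8-C3. C2 and C3 leave as `COc1ccccc1C#CC#N`, now with a triple bond between them, while C5, C1, C7 and C8 stay with the oxygen in `c1ccoc1`.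

The forecaster reasoned that stretching two strong single bonds would cost energy, and it expected the furan ring and the conjugated alkyne to drive the step against that cost. The forecaster thought that the cyano group should stabilize negative charge or radical character at C2, while the furan fragment forming at C5 and C8 should tolerate positive character. C5-C2 should therefore lengthen first, and C8-C3 should lag. The forecaster judged that this difference would stay moderate, so that no intermediate should appear and one transition state should carry the path in a single stage. Since the step would be uphill in electronic energy, the gains should come only with both bonds essentially gone. The transition state should therefore be late, with a structure closer to the products than to the reactant.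

The path can now be followed from the reactant end. Barriers are counted from the minimum at the reactant end of the path; unless something else is named they are given in electronic energy, in the gas phase, at B3LYP-D3(BJ)/def2-SVP. By bond order is meant the Wiberg bond order in the IAO basis, by charge the IAO charge. The bonds to watch are C5-C2 and C8-C3, and in the calculation at 25% of the stretch of the path in which the bonds change the electronic energy at B3LYP-D3(BJ)/def2-SVP in the gas phase is 25.2 kcal/mol above the minimum at the reactant end of the path, with C5-C2 at 2.00 Å (bond order 0.61), C8-C3 at 1.81 Å (0.74). The climb comes out as a barrier of 33.4 kcal/mol in electronic energy above the minimum at the reactant end of the path at B3LYP-D3(BJ)/def2-SVP in the gas phase. Next to it stands a barrier of 40.5 kcal/mol in electronic energy above the minimum at the reactant end of the path at ωB97M-V/def2-TZVP//B3LYP-D3(BJ)/def2-SVP in the gas phase. On the height of this climb, the blind forecast of 27.0 kcal/mol for the barrier in electronic energy above the minimum at the reactant end of the path at B3LYP-D3(BJ)/def2-SVP in the gas phase lies 6.4 kcal/mol under the calculated value.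

Where does the transition state lie? The transition state lies at 47% of the stretch of the path in which the bonds change. The blind forecast that the transition state would be late holds: judged by how far the bond changes have come, the transition state is late. Now the sequence of the bond changes. The forecast that C5-C2 would change before C8-C3 along the path has the numbers leaning its way: they put C5-C2 ahead, though not by enough on every measure for a firm call. As for the shape of the path, the forecast that the path would run in one stage holds: the path has a single stage.

Beyond the saddle point, C5-C2 and C8-C3 come up again: at 77% of the stretch of the path in which the bonds change the electronic energy at B3LYP-D3(BJ)/def2-SVP in the gas phase is 26.7 kcal/mol above the minimum at the reactant end of the path, with C5-C2 at 2.57 Å (bond order 0.09), C8-C3 at 2.45 Å (0.12). At 77% of that stretch the path is not yet at its end: the energy there lies 18.8 kcal/mol above the minimum at the product end of the path. The calculation gives a reaction energy of 7.9 kcal/mol in electronic energy between the minima at the two ends of the path at B3LYP-D3(BJ)/def2-SVP in the gas phase.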